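`C[Si](C)(C)[C@H:1]1[CH:6]=[CH:8][O:2]1`

What does exchanging the trimethylsilyl group on C1 for an oxazol-2-yl group do to the barrier and the transition state of this ring opening?

What stays the same in both reactions is the skeleton. Each reactant, `C[Si](C)(C)[C@H:1]1[CH:6]=[CH:8][O:2]1` and `[CH:8]1=[CH:6][C@@H:1](c2ncco2)[O:2]1`, is a four-membered ring of three carbons and one oxygen, with one carbon-carbon double bond in the ring. Each opens to a chain with a carbon-oxygen double bond at one end. The labels are shared as well: O2-C1 breaks, O2-C8 rises to a double bond, C6-C1 rises to a double bond and C8-C6 drops to a single bond, all in the same step.

One thing differs: the group on C1. It stands directly on a reacting atom, an atom of the breaking bond O2-C1 and of C6-C1.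

The open questions are these. How high is the barrier for each group? How far has O2-C1 broken at the transition state, and what charge does C1 carry there? Where does each step end?

The barrier comes first. Unless something else is named, an energy here is an electronic energy at ωB97M-V/def2-TZVP on geometries from B3LYP-D3(BJ)/def2-SVP in the gas phase, and a barrier is counted from the reactant at its lowest located minimum. In the calculation, going from the trimethylsilyl member to the oxazol-2-yl member lowers the barrier in electronic energy above the reactant at its lowest located minimum at ωB97M-V/def2-TZVP//B3LYP-D3(BJ)/def2-SVP in the gas phase by 4.9 kcal/mol, from 28.3 kcal/mol to 23.4 kcal/mol.

Now the transition states of the two members. By bond order is meant the Wiberg bond order in the IAO basis, by charge the IAO charge, at B3LYP-D3(BJ)/def2-SVP. The bond to ask about next is O2-C1, the one bond of the ring that breaks, and with it the charge on its oxygen. The two members are about the same in the share of its change in bond order that O2-C1 has made and the charge on O2, all at the transition state.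

And C1 itself, the atom that carries the exchanged group: what charge does it hold there? The charge on C1 at the transition state of the oxazol-2-yl member, 0.05 e, is more positive than that at the transition state of the trimethylsilyl member, -0.18 e.

Where does each saddle point lie on the way from reactant to product? The transition state is central in both members.

Each step ends with C1 and C6 joined by a double bond and with a carbon-oxygen double bond between C8 and O2. How do the two ends compare? The reaction energy in electronic energy between the separate, relaxed molecules of the two sides at ωB97M-V/def2-TZVP//B3LYP-D3(BJ)/def2-SVP in the gas phase for the oxazol-2-yl member, -29.8 kcal/mol, is lower than that for the trimethylsilyl member, -27.5 kcal/mol.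

How far does the effect on the barrier hang on the method? The barrier in electronic energy above the reactant at its lowest located minimum at B3LYP-D3(BJ)/def2-SVP in the gas phase for the trimethylsilyl member, 25.4 kcal/mol, is higher than that for the oxazol-2-yl member, 18.0 kcal/mol.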